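In `C[CH:4](O)[CH:7](O)/[C:8](O)=[CH:1]\[NH2:3]>>[H]/[N:3]=[CH:1]/[C:8](O)=[CH:7]\O.C[CH2:4]O`, C4-H3 forms. N3-H3 breaks and C7-C4 breaks. What changes in this step is this: a carbon-hydrogen bond forms, a carbon-carbon bond breaks, a hydrogen-nitrogen bond breaks, a carbon-carbon single bond becomes a double bond, a carbon-nitrogen single bond becomes a double bond and a carbon-carbon double bond becomes a single bond; the class of this step holds steps that start from one molecule, taken from a public data set and computed anew, that share one pattern of such changes with it. For the class it counts which bonds change and which of them share an atom, nothing else in the molecule; no member has more than 9 non-hydrogen atoms.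

What is the reactant? It is a chain of five carbons. A methyl group stands on C4, which bears a hydroxyl group and a hydrogen; C7 bears a hydroxyl group and a hydrogen; C8 bears a hydroxyl group and is double-bonded to C1; and C1 bears a hydrogen and the amino group of N3. H3 is one of the two hydrogens on N3.

Where do H3 and C4 end up? H3 ends on C4, and C4 parts from C7. C4 departs with its methyl and hydroxyl groups as ethanol, `CCO`.

What is new in the other product, `[H]/[N:3]=[CH:1]/[C:8](O)=[CH:7]\O`? N3-C1 rises to a double bond, C7-C8 rises to a double bond, and C8-C1 drops to a single bond. N3 now bears one hydrogen.

How do the reacting atoms stand at the saddle point? There H3, N3, C1, C8, C7 and C4 form a ring of six atoms.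

Barriers from the minimum at the reactant end of the path, in electronic energy, in the gas phase, on geometries optimised at B3LYP-D3(BJ)/def2-SVP. This step's barrier is 77.6 kcal/mol at M06-2X/def2-TZVP and 77.7 kcal/mol at ωB97M-V/def2-TZVP: it moves by +0.1 kcal/mol. The class's own record, 30 steps computed alike: a median move of +0.4 kcal/mol, eight of ten from -0.7 kcal/mol to +1.2 kcal/mol: this step lies inside that span. In the median the class hardly moves, by +0.4 kcal/mol: what matters is the allowance; for a next step of this class computed alike, add the class's median to its barrier at M06-2X/def2-TZVP and allow 1.1 kcal/mol either way for the barrier at ωB97M-V/def2-TZVP: eight of ten or more of the counted steps lay inside. With nothing added this step's barriers at M06-2X/def2-TZVP and at ωB97M-V/def2-TZVP lie 0.1 kcal/mol apart; with the median added the sum reads 78.0 kcal/mol and misses by 0.3 kcal/mol: within the allowance; for this one step adding the median widens the miss. This step is one of the 30 steps counted.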